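At the reactant end of the path every bond is still as drawn on the left of this scheme: `CS[CH:8]=[C:7]=O.CS[CH:5]=[C:6]=O>>CS[C@H:8]1[C:7](=O)[C@H:5](SC)[C:6]1=O`. As drawn, from left to right, this step is a [2+2] cycloaddition of two ketenes to a cyclobutane-1,3-dione.

The left side holds two molecules of one compound, `CS[CH:8]=[C:7]=O` and `CS[CH:5]=[C:6]=O`, which differ in their labels alone. In the molecule written with C8 and C7, C8 carries one hydrogen and a methylthio group, attached through sulfur, and it is doubly bonded to C7. C7 carries an oxygen, also by a double bond, and nothing else, so it is the central carbon of a chain of three atoms joined by two double bonds: C8, C7 and the oxygen. The other molecule repeats this under other labels: C5 bears a hydrogen and a methylthio group, and C6 is the central carbon, doubly bonded to C5 and to its oxygen. Each molecule thus offers one carbon with sulfur on it and one carbon with oxygen on it.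

Two bonds form, and both run between the molecules. C8-C6 joins a sulfur-bearing carbon to an oxygen-bearing carbon. C7-C5 joins an oxygen-bearing carbon to a sulfur-bearing carbon. Nothing breaks outright. C8-C7 drops to a single bond, and C5-C6 drops to a single bond. The carbon-oxygen double bonds at C7 and C6 stand in the product as they stood in the reactants, and so do the bonds that join C8 and C5 to sulfur and to hydrogen.

In the product, `CS[C@H:8]1[C:7](=O)[C@H:5](SC)[C:6]1=O`, the atoms C8, C7, C5 and C6 stand in that order round a four-membered ring. C7 and C6 are its two carbonyl carbons, opposite one another, and each lies between C8 and C5. C8 and C5 are the other two corners of the ring: each keeps its hydrogen and its methylthio group, each is now bonded to both carbonyl carbons, and each is drawn as a stereocentre.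

A bond's progress is the share made of its change in Wiberg bond order from end to end of the path; the energies, electronic, in the gas phase, at B3LYP-D3(BJ)/def2-SVP, count from the complex of the two partners. 18.5 kcal/mol up to the saddle point, -19.7 kcal/mol from end to end of the path. At the saddle point C8-C6 measures 1.80 Å (bond order 0.58) and C7-C5 measures 2.73 Å (bond order 0.09). 36%: so far, on the mean, the two forming bonds have come at the saddle point; over 68 steps of the class, computed alike, the median is 39%, and the middle eight tenths run from 29% to 47%: this step lies inside that span. These steps split at their median reaction energy, -27.8 kcal/mol: the more downhill half has its saddle points at a median of 33%, the other half at 43%: in this class the bonds have come less far at the saddle points of the more downhill steps; this step is of the less downhill half. Its class beside two others computed alike, in the order of their median reaction energies; each gives that median and the median of how far the bonds have come at the saddle points: 57 steps of the kind a 1,3-dipolar cycloaddition of an azomethine imine to an alkyne: -58.7 kcal/mol, 24%; this step's own class, 68 steps: -27.8 kcal/mol, 39%; 42 steps of the kind a Chugaev elimination: +2.6 kcal/mol, 45%. Of every 100 steps of this step's class 99 have the bond in C8-C6's place further along at the saddle point, 1 the one in C7-C5's place, and in 0 the two are level or no call can be made; in this step C8-C6 is the further along.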